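Reading this as a synthetic chemist, I start with what the forecaster could see: the structures, the bonds that change, the level and the medium. It could see no number from the calculation. Partner A is `C[C:4](N)([OH:6])[CH:9]=O`, which bears H6, C4, O6 and C9, and partner B is `[CH2:1]=[NH:7]`, which bears C1 and N7. In partner A, C4 carries a methyl group, an amino group, the oxygen O6 with its hydrogen H6, and the formyl carbon C9. Partner B is a carbon-nitrogen double bond with C1 at one end and N7 at the other. The drawing settles what has to change: C1-C9 forms, N7-H6 forms, C9-C4 breaks and H6-O6 breaks. C4-O6 rises to a double bond and C1-N7 drops to a single bond. What leaves is `C[C:4](N)=[O:6]`, and C9 ends up in `[NH2:7][CH2:1][CH:9]=O`. Counted around, C1, C9, C4, O6, H6 and N7 make a ring of six reacting atoms at the transition state.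

From the structures one would expect all of this to happen as a single shift around that ring. The forecaster reasoned that the amino group on C4 would leave behind an amide stabilized by its nitrogen lone pair. That stabilization was thought to pull electron density from C9-C4 toward O6 and to weaken that bond. The formyl carbon C9 should readily accept the new bond from C1. N7 should be a good acceptor for H6, and C1 should be a good carbon partner. The forecaster concluded that the barrier should sit below that of a plain alcohol splitting the same way. It expected C1-C9 to be still long at the transition state and C9-C4 to be clearly stretched. The forecaster judged that bond making and bond breaking should be balanced, so the transition state should be central.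

Now the energy of the step. Barriers are counted from the separated molecules; unless something else is named they are given in electronic energy, in the gas phase, at ωB97M-V/def2-TZVP//B3LYP-D3(BJ)/def2-SVP. The step as a whole comes with a -25.6 kcal/mol reaction energy in electronic energy between the separate, relaxed molecules of the two sides at ωB97M-V/def2-TZVP//B3LYP-D3(BJ)/def2-SVP in the gas phase. The climb divides between the two partners and their contact: the 85.9 kcal/mol of electronic energy to distort partner A, the 7.2 kcal/mol of electronic energy to distort partner B and the electronic interaction energy of -60.8 kcal/mol between them add up to the barrier of 32.3 kcal/mol in electronic energy above the separated molecules at B3LYP-D3(BJ)/def2-SVP in the gas phase. The headline figure from the calculation is a barrier of 44.0 kcal/mol in electronic energy above the separated molecules at ωB97M-V/def2-TZVP//B3LYP-D3(BJ)/def2-SVP in the gas phase. The blind forecast of 28.0 kcal/mol for the barrier in electronic energy above the separated molecules at ωB97M-V/def2-TZVP//B3LYP-D3(BJ)/def2-SVP in the gas phase lies 16.0 kcal/mol under the calculated value.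

Next, the geometry of the ring. The new carbon-carbon bond shows C1-C9 measuring 1.52 Å at the product end of the path and C1-C9 measuring 2.09 Å at the transition state. The forecast of 2.22 Å for C1-C9 is 0.13 Å longer than the calculated value and counts as a hit. The other carbon-carbon bond shows C9-C4 measuring 1.54 Å at the reactant end of the path and C9-C4 measuring 1.86 Å at the transition state. The forecast of 2.08 Å for C9-C4 is 0.22 Å longer than the calculated value.

The moving hydrogen comes next. On the oxygen side the optimised structure has H6-O6 measuring 0.99 Å at the reactant end of the path and H6-O6 measuring 1.44 Å at the transition state. On the nitrogen side the same hydrogen shows N7-H6 measuring 1.10 Å and N7-H6 measuring 1.03 Å at the product end of the path. The saddle point carries a single imaginary frequency of 777i cm-1, and of the stretching of the four forming and breaking bonds in the imaginary mode, H6-O6 makes up 52%.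

That leaves the question of how far each bond has come. The bond orders are of Wiberg's kind, in the IAO basis and the charges are IAO charges, at B3LYP-D3(BJ)/def2-SVP. For the two carbon-carbon bonds, C1-C9 stands at 36% of its change in bond order at the transition state and C9-C4 stands at 42% of its change in bond order. For the two bonds to the hydrogen, N7-H6 stands at 71% of its change in bond order and H6-O6 stands at 74% of its change in bond order. On average the four forming and breaking bonds stand at 56% of their change in bond order. The blind forecast that the transition state would be central holds: this is a central transition state.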